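Groups at the reacting atoms, read off the drawing `Clc1ccc[n:6]c1.FC(F)(F)[C:4](=[O:2])[O:5][OH:8]>>Clc1ccc[n+:6]([O-:8])c1.FC(F)(F)[C:4]([OH:2])=[O:5]`: N6 is the ring nitrogen of a six-membered aromatic-drawn ring, with one ring carbon between N6 and the carbon that bears the chlorine. On the partner molecule, C4 bears the trifluoromethyl group and two oxygens: O2 is its carbonyl oxygen, and O5 opens a peroxy chain that ends in O8 and H8.

As drawn, from left to right, this step is an oxidation of a pyridine at nitrogen to its N-oxide by a peracid.

Two neutral molecules stand on the left, the chloropyridine and the peracid. Two stand on the right: the ring molecule, now with O8 on N6, and trifluoroacetic acid. Two bonds form, N6-O8 and H8-O2. Two bonds break, O8-H8 and O8-O5. O8 is the one heavy atom that changes molecule: on the left it sits between O5 and H8, and on the right its single bond is the new one to N6. The product ring carries a formal positive charge on N6 and a formal negative charge on O8, and these cancel across the molecule. On the acid side, O2 is the oxygen that takes up H8, and C4-O2 drops to a single bond. O5 has lost O8 and is the carbonyl oxygen of the acid. C4-O5 rises to a double bond.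

The class is one in which two molecules become two others; geometries, harmonic frequencies and energies are all computed at B3LYP-D3(BJ)/def2-SVP in the gas phase; a reaction energy here is the product side's energy less the reactant side's, taken between the separate, relaxed molecules of the two sides; free energies are for ideal gases at 298.15 K, each species at 1 atm; the entropy term of a correction is minus that temperature times the change of entropy, so a loss of entropy gives it a plus sign. In electronic energy the reaction energy is -28.1 kcal/mol, in free energy -26.8 kcal/mol: this step's correction comes to +1.3 kcal/mol. By itself the entropy term is +0.8 kcal/mol: no molecule is gained or lost, so almost none of the free motion becomes vibration, or vibration free motion; the rest of the correction, +0.5 kcal/mol, is zero-point energy and thermal enthalpy. Leaving the class aside and counting all 2,488 computed steps in which two molecules become two others, none larger than 24 non-hydrogen atoms, the median of the corrections is +1.9 kcal/mol and four in five fall between -0.1 kcal/mol and +3.9 kcal/mol; so the rule by the count of molecules reads, for a step of no known class: its electronic reaction energy unchanged, with 3.9 kcal/mol as the margin. A step run backwards has the opposite correction, though, so that estimate holds only for steps like those counted. +1.0 kcal/mol is the median correction of 58 counted steps of this one class; four in five of them lie from +0.8 kcal/mol to +1.7 kcal/mol; this step's own correction lies inside that range. Knowing the class sharpens the estimate: add 1.0 kcal/mol to the electronic reaction energy of a further step to reach the one in free energy, margin 0.7 kcal/mol, that range's farthest reach from its median, which covers at least four in five of the counted steps; the two margins come from how far the corrections scatter; the error of the level itself is in neither; the class's margin, 0.7 kcal/mol, is more than half of its median correction's 1.0 kcal/mol: the class's rule tells the sign of the correction rather than its size. This step by the count of molecules: -28.1 kcal/mol unchanged, against -26.8 kcal/mol from the calculation, a gap of 1.3 kcal/mol, inside the count's margin of 3.9 kcal/mol. By the class's median, -28.1 kcal/mol plus 1.0 kcal/mol, the estimate for this step is -27.1 kcal/mol: a gap of 0.3 kcal/mol to the computed -26.8 kcal/mol, inside the class's margin of 0.7 kcal/mol; of the two the class's rule lands nearer.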